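I start with what is drawn. Two nitrile oxides, the chloro member `[O-:4][N+:1]#[C:2]Cl` and the bromo member `[O-:4][N+:1]#[C:2]Br`, each meet one ketone, `[CH2:8]=[CH:9]C(=O)C(C)(C)C`. The dipole runs from O4 through N1 to C2, and the halogen stands on C2. In the ketone, C8 is the bare methylene end of the alkene. C9 is the inner alkene carbon, and it carries the carbonyl group with its tert-butyl group. Two bonds form: C2-C8 and O4-C9. A ring of five atoms closes. C8-C9 drops to a single bond. C2-N1 goes from triple to double as drawn. The halogen stays on C2 in the product. The one change sits directly on an atom that gains a bond. Nothing else differs between the two members.

What should swapping chlorine for bromine do to the barrier? The forecaster reasoned that the two halogens would leave the dipoles with nearly the same frontier orbital character. It reasoned that bromine should leave the dipole very slightly more nucleophilic and slightly easier to bend. The forecaster expected the size of bromine to count for little because C2 reaches the unsubstituted C8. The forecaster concluded that these effects would nearly cancel, with a small net edge to bromine. The two barriers were expected to come out about the same, with the bromo member marginally lower.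

Unless something else is named, an energy here is an electronic energy at ωB97M-V/def2-TZVP on geometries from B3LYP-D3(BJ)/def2-SVP in the gas phase, and a barrier is counted from the separated molecules. The blind forecast that the two barriers would come out about the same does not hold: the barrier in electronic energy above the separated molecules at ωB97M-V/def2-TZVP//B3LYP-D3(BJ)/def2-SVP in the gas phase for the bromo member, 6.6 kcal/mol, is higher than that for the chloro member, 5.0 kcal/mol. On the size of the gap, the blind forecast of 0.4 kcal/mol for the gap between the two barriers in electronic energy above the separated molecules at ωB97M-V/def2-TZVP//B3LYP-D3(BJ)/def2-SVP in the gas phase came out 1.2 kcal/mol too small. Going from one member to the other in the calculation, the barrier in electronic energy above the separated molecules at ωB97M-V/def2-TZVP//B3LYP-D3(BJ)/def2-SVP in the gas phase of the chloro member lies 1.6 kcal/mol below that of the bromo member.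

Now I look at each transition state. The halogen stands on C2. The bond to ask about next is C2-C8. Then comes O4-C9, at the other end of the dipole. I need a yardstick for how far each bond has come. The bond orders are of Wiberg's kind, in the IAO basis, at B3LYP-D3(BJ)/def2-SVP. I set the two bonds of the two members side by side: the two members are about the same in the C2-C8 distance, the O4-C9 distance, the share of its change in bond order that C2-C8 has made and the share of its change in bond order that O4-C9 has made, all at the transition state. And the position along the path? The transition state is early in both members.

Where does the step end? The reaction energy in electronic energy between the separate, relaxed molecules of the two sides at ωB97M-V/def2-TZVP//B3LYP-D3(BJ)/def2-SVP in the gas phase for the chloro member, -60.3 kcal/mol, is lower than that for the bromo member, -57.3 kcal/mol.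

One more pair of barriers remains for me to read. The barrier in electronic energy above the separated molecules at B3LYP-D3(BJ)/def2-SVP in the gas phase for the chloro member, 0.0 kcal/mol, is lower than that for the bromo member, 1.4 kcal/mol.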